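Start with what you can read off the drawing: `C/[CH:2]=[CH:4]/[CH2:3][O:8]/[CH:9]=[CH:6]\Oc1ccccc1>>C[C@H:2]([CH:4]=[CH2:3])[C@H:6](Oc1ccccc1)[CH:9]=[O:8]`. On the left, C2 carries a methyl group and is double-bonded to C4. C4 is joined to the methylene carbon C3, and C3 is bonded to the oxygen O8. O8 is joined in turn to C9, and C9 is double-bonded to C6, the carbon that carries the phenoxy group. So which bonds change? C6-C2 forms, which joins the carbon bearing the phenoxy group to the carbon bearing the methyl group, and O8-C3 breaks. On the right you see that C9-O8 rises to a double bond and C3-C4 rises to a double bond, while C6-C9 drops to a single bond and C4-C2 drops to a single bond.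

As drawn, from left to right, this step is a Claisen-type [3,3]-sigmatropic rearrangement of an allyl vinyl or allyl aryl ether, sulfide or amine.

Where does the geometry come from? The saddle point and the minima on both sides were optimised at B3LYP-D3(BJ)/def2-SVP in the gas phase. At the saddle point the reacting atoms form a ring of six atoms, in a boat shape. Every other level you meet today is a single point on those geometries. So ask two questions: how high is the barrier, and how far does that number differ from level to level?

What follows is electronic energy at B3LYP-D3(BJ)/def2-SVP in the gas phase, with each barrier counted from the reactant at its lowest located minimum, wherever nothing else is named. At the geometry's own level you have a 27.7 kcal/mol barrier at B3LYP-D3(BJ)/def2-SVP in the gas phase, in electronic energy, above the reactant at its lowest located minimum. For the whole step, the calculation has a reaction energy of -15.3 kcal/mol at B3LYP-D3(BJ)/def2-SVP in the gas phase, in electronic energy, between the reactant and the product, each at its lowest located minimum.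

What happens if you exchange only the basis set? That single point carries a 27.0 kcal/mol barrier at B3LYP-D3(BJ)/6-31G(d)//B3LYP-D3(BJ)/def2-SVP in the gas phase, in electronic energy, above the reactant at its lowest located minimum. Beside it stands a reaction energy of -15.8 kcal/mol at B3LYP-D3(BJ)/6-31G(d)//B3LYP-D3(BJ)/def2-SVP in the gas phase, in electronic energy, between the reactant and the product, each at its lowest located minimum. In electronic energy in the gas phase, the change from B3LYP-D3(BJ)/def2-SVP to B3LYP-D3(BJ)/6-31G(d)//B3LYP-D3(BJ)/def2-SVP moves the barrier, counted from the reactant at its lowest located minimum, by 0.7 kcal/mol: the two values count as about the same.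

Now change the functional and the basis set at once. The next single point carries a 35.5 kcal/mol barrier at M06-2X/6-311+G(d,p)//B3LYP-D3(BJ)/def2-SVP in the gas phase, in electronic energy, above the reactant at its lowest located minimum. For the step as a whole you now read a reaction energy of -17.4 kcal/mol at M06-2X/6-311+G(d,p)//B3LYP-D3(BJ)/def2-SVP in the gas phase, in electronic energy, between the reactant and the product, each at its lowest located minimum. In electronic energy in the gas phase, the change from B3LYP-D3(BJ)/def2-SVP to M06-2X/6-311+G(d,p)//B3LYP-D3(BJ)/def2-SVP raises the barrier, counted from the reactant at its lowest located minimum, by 7.8 kcal/mol.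

Two levels remain, and they share a basis set. Take this one next: a 35.0 kcal/mol barrier at ωB97X-D/def2-TZVP//B3LYP-D3(BJ)/def2-SVP in the gas phase, in electronic energy, above the reactant at its lowest located minimum. With it comes a reaction energy of -17.8 kcal/mol at ωB97X-D/def2-TZVP//B3LYP-D3(BJ)/def2-SVP in the gas phase, in electronic energy, between the reactant and the product, each at its lowest located minimum. In electronic energy in the gas phase, the change from B3LYP-D3(BJ)/def2-SVP to ωB97X-D/def2-TZVP//B3LYP-D3(BJ)/def2-SVP raises the barrier, counted from the reactant at its lowest located minimum, by 7.3 kcal/mol.

And the last one? Here the calculation has a 35.4 kcal/mol barrier at ωB97M-V/def2-TZVP//B3LYP-D3(BJ)/def2-SVP in the gas phase, in electronic energy, above the reactant at its lowest located minimum. Its partner for the whole step is a reaction energy of -18.5 kcal/mol at ωB97M-V/def2-TZVP//B3LYP-D3(BJ)/def2-SVP in the gas phase, in electronic energy, between the reactant and the product, each at its lowest located minimum. In electronic energy in the gas phase, the change from B3LYP-D3(BJ)/def2-SVP to ωB97M-V/def2-TZVP//B3LYP-D3(BJ)/def2-SVP raises the barrier, counted from the reactant at its lowest located minimum, by 7.7 kcal/mol.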